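`CO[C@@H:6]1[CH:2]=[N:8][CH2:7]1`

The one bond that has to break is C6-C7, and nothing new forms between atoms that were apart; the other changes are changes of order among the bonds that remain, in the step drawn as `CO[C@@H:6]1[CH:2]=[N:8][CH2:7]1>>CO/[CH:6]=[CH:2]/[N:8]=[CH2:7]`. Read from the two drawings, C6-C2 rises to a double bond, N8-C7 rises to a double bond and C2-N8 drops to a single bond. The reactant is a ring of four atoms, with one double bond inside the ring and a methoxy group on a ring carbon. That carbon is C6, which is joined to C2 and C7, so cutting C6-C7 puts the methoxy-bearing carbon at one end of an open chain. The other end of that chain is C7, a methylene end in the drawn product, and N8 is bonded to it. The chain runs C6, C2, N8, C7, with the methoxy group still on C6.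

The step drawn here, read from left to right, is a four-electron ring opening of a 1-azetine.

The drawings settle which atoms take part, and they leave the course of the change open. How many stages does the path have? The path runs in one stage.

Two conventions are needed to read the path. For the energies, what follows is electronic energy at B3LYP-D3(BJ)/def2-SVP in the gas phase wherever nothing else is named, with each barrier counted from the minimum at the reactant end of the path. For the bonds, the charges are IAO charges and the bond orders are of Wiberg's kind, in the IAO basis.

Where on the path does the transition state lie? The transition state comes at 46% of the stretch of the path in which the bonds change. And how far have the bond changes come there? Judged by how far the bond changes have come, the transition state is central.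

At that saddle point the atoms to read are C6 and C7, the pair whose bond has to break. 46% into the stretch of the path in which the bonds change, the electronic energy at B3LYP-D3(BJ)/def2-SVP in the gas phase stands at 24.4 kcal/mol above the minimum at the reactant end of the path; C6-C7 is 2.09 Å long (bond order 0.55).

How high is the climb from the reactant? The calculation gives a 24.4 kcal/mol barrier in electronic energy above the minimum at the reactant end of the path at B3LYP-D3(BJ)/def2-SVP in the gas phase. Beside it stands a 28.2 kcal/mol barrier in electronic energy above the minimum at the reactant end of the path at ωB97M-V/def2-TZVP//B3LYP-D3(BJ)/def2-SVP in the gas phase.

The same pair, C6 and C7, is the one to read again. C6-C7 reaches half of its change at 49% of the stretch of the path in which the bonds change. The next point again concerns C6-C7. 76% into the stretch of the path in which the bonds change, the electronic energy at B3LYP-D3(BJ)/def2-SVP in the gas phase stands at 14.4 kcal/mol above the minimum at the reactant end of the path; C6-C7 is 2.33 Å long (bond order 0.21).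

At 76% of that stretch the path is not yet at its end: the energy there lies 26.1 kcal/mol above the minimum at the product end of the path. The step as a whole comes out with a -11.7 kcal/mol reaction energy in electronic energy between the minima at the two ends of the path at B3LYP-D3(BJ)/def2-SVP in the gas phase.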